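The drawn reaction, `c1c(c(nn1-c1nc2c(o1)[c:9](cc(c2)Cl)[Cl:3])-c1ccc(OC)cc1)C=O.c1c(F)cc[c:4]([O-:1])c1>>O=Cc1c(-c2ccc(OC)cc2)nn(-c2oc3c(cc(c[c:9]3[O:1][c:4]3ccc(F)cc3)Cl)n2)c1.[Cl-:3]`, has its reacting carbon C9 on the six-membered ring of a fused bicycle. C9 bears Cl3, and one neighbour of C9 is the ring-fusion carbon that carries the oxygen of the five-membered ring. A further chlorine stands on the same six-membered ring, meta to C9. The five-membered ring holds an oxygen and a nitrogen, and the carbon between them carries a pyrazole nitrogen; that pyrazole bears a formyl group and a methoxyphenyl group. The 4-fluorophenoxide has its formal negative charge on O1, which is bonded to C4, and its fluorine stands para to C4. The drawn structures call for one new bond, C9-O1, and one broken bond, C9-Cl3.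

As drawn, the step is an attack of an anionic nucleophile at a halogen-bearing aromatic carbon.

The forecaster pictured one concerted event at C9, with Cl3 leaving as O1 came in. The forecaster reasoned that attack at C9 would put negative charge on the positions ortho and para to C9, and that none of these would reach the ring nitrogen. It reasoned that activation of the ring would therefore be mostly inductive and long-range. The forecaster judged the 4-fluorophenoxide a delocalised and fairly weak nucleophile. The forecaster assumed that the two reactants would be well bound to each other, and that this binding would raise the barrier. The forecaster reasoned that the poorly stabilised ring would let the chloride begin to leave as the oxygen came in. C9-Cl3 was thought to stretch moderately, and C9-O1 was thought to stay clearly longer than a normal aryl ether bond.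

The calculation yields C9-Cl3 at 1.73 Å at the reactant end of the path, and the optimised saddle point shows 1.79 Å for C9-O1 and 1.79 Å for C9-Cl3 at the transition state. The forecast of 1.82 Å for C9-O1 was 0.03 Å too long. The forecast of 2.08 Å for C9-Cl3 lay 0.29 Å too long. The product carries C9-O1 measuring 1.36 Å at the end of the path.

Bond orders (Wiberg) and charges stem from GFN2-xTB. The two reacting bonds appear as C9-O1 with a bond order of 0.47 at the saddle and C9-Cl3 with a bond order of 0.90. Which partner gives electrons? The 4-fluorophenoxide has given up charge at the saddle point, and the substrate has taken up charge at the transition state.

How high is the barrier? Both energies and geometries rest on a neural network potential, OrbMol v2. Numbers mean gas-phase electronic energy, counted from the partners' complex, except where stated. The calculation shows a 19.2 kcal/mol barrier. The blind guess of 23.0 kcal/mol for the barrier ended up 3.8 kcal/mol too high. For the step as a whole, the computed result is a reaction energy that comes to -19.8 kcal/mol from start to end of the path, the products staying together as one complex. The barrier is that of one starting conformer. The potential approximates ωB97M-V in def2-TZVPD. The energy of the saddle point was lowered by three tenths of a kcal/mol, a shift fitted to DFT on similar steps.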